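Here is the step as drawn: `c1coc(/[CH:6]=[CH:2]/[CH:3]=[CH2:5])c1.O=C[C:4](Cl)=[CH2:9]>>O=C[C@@:4]1(Cl)[CH2:5][CH:3]=[CH:2][C@@H:6](c2ccco2)[CH2:9]1`. On the four-carbon chain C6, C2, C3, C5, the end carbon C6 carries a furan ring, while C5 at the far end is a bare methylene. On the other molecule, C4 carries both a chlorine atom and a formyl group, and its partner C9 is a bare methylene too. C5-C4 forms and C6-C9 forms, so a ring of six carbons closes. C3-C2 rises to a double bond. C5-C3, C2-C6 and C4-C9 each drop to a single bond. In the product, C4 is a ring carbon holding the chlorine and the formyl group, C6 holds the furan, and C9 is the methylene link between them.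

The step drawn here, read from left to right, is a Diels-Alder reaction.

From these structures the forecaster reasoned that the furan-bearing diene and the aldehyde with its chlorine would make a polar, activated pair. It expected that pairing to ease the climb for two separate molecules. The forecaster expected the reaction to give back energy because two pi bonds would be traded for two new single bonds. The lost conjugation between the furan and the diene should trim that gain.

How high is the climb, then? Here the level is ωB97M-V/def2-TZVP//B3LYP-D3(BJ)/def2-SVP in the gas phase, energies are told in electronic energy and a barrier is measured from the separated molecules, save where something else is named. The calculation gives a barrier of 16.7 kcal/mol at ωB97M-V/def2-TZVP//B3LYP-D3(BJ)/def2-SVP in the gas phase, in electronic energy, above the separated molecules. The blind forecast of 14.0 kcal/mol for the barrier in electronic energy above the separated molecules at ωB97M-V/def2-TZVP//B3LYP-D3(BJ)/def2-SVP in the gas phase came out 2.7 kcal/mol too low.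

That is the bare electronic figure, and the other kinds of energy start from it. Zero-point energy is the vibrational energy that a molecule keeps even at absolute zero. With that term included, the saddle point stands at a barrier of 18.5 kcal/mol at ωB97M-V/def2-TZVP//B3LYP-D3(BJ)/def2-SVP in the gas phase, in electronic energy with zero-point energy, above the separated molecules. Moving to enthalpy brings a barrier of 17.7 kcal/mol at ωB97M-V/def2-TZVP//B3LYP-D3(BJ)/def2-SVP in the gas phase, in enthalpy, above the separated molecules. Free energy with harmonic vibrations brings a barrier of 31.9 kcal/mol at ωB97M-V/def2-TZVP//B3LYP-D3(BJ)/def2-SVP in the gas phase, in free energy (harmonic, 1 atm), above the separated molecules. Treating the low modes differently yields a barrier of 32.7 kcal/mol at ωB97M-V/def2-TZVP//B3LYP-D3(BJ)/def2-SVP in the gas phase, in free energy (low modes after Grimme, 1 atm), above the separated molecules. A change of standard state leaves a barrier of 30.0 kcal/mol at ωB97M-V/def2-TZVP//B3LYP-D3(BJ)/def2-SVP in the gas phase, in free energy (harmonic, 1 M), above the separated molecules. With the low modes treated after Grimme, the figure is a barrier of 30.8 kcal/mol at ωB97M-V/def2-TZVP//B3LYP-D3(BJ)/def2-SVP in the gas phase, in free energy (low modes after Grimme, 1 M), above the separated molecules.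

What remains is where the step leads. The path ends with a reaction energy of -36.6 kcal/mol at ωB97M-V/def2-TZVP//B3LYP-D3(BJ)/def2-SVP in the gas phase, in electronic energy, between the minima at the two ends of the path. A second value is a reaction energy of -29.3 kcal/mol at B3LYP-D3(BJ)/def2-SVP in the gas phase, in electronic energy, between the minima at the two ends of the path. The calculation also yields a reaction energy of -44.7 kcal/mol at ωB97M-V/def2-TZVP//B3LYP-D3(BJ)/def2-SVP in the gas phase, in electronic energy, between the separate, relaxed molecules of the two sides. The blind forecast of -38.0 kcal/mol for the reaction energy in electronic energy between the separate, relaxed molecules of the two sides at ωB97M-V/def2-TZVP//B3LYP-D3(BJ)/def2-SVP in the gas phase came out 6.7 kcal/mol too high.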